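`C=C/[CH:1]=[CH:5]\[CH:9]=[CH:6]/[CH2:4]C(F)(F)F>>C=C[CH2:1]/[CH:5]=[CH:9]\[CH:6]=[CH:4]\C(F)(F)F`

`C=C/[CH:1]=[CH:5]\[CH:9]=[CH:6]/[CH2:4]c1ncco1>>C=C[CH2:1]/[CH:5]=[CH:9]\[CH:6]=[CH:4]\c1ncco1`

Read from left to right, both reactions drawn here are of one class: each is a [1,5]-sigmatropic hydrogen shift.

The single change between the two structures is the group on C4: the trifluoromethyl member carries a trifluoromethyl group there, and the oxazol-2-yl member carries an oxazole ring, a five-membered ring holding one oxygen and one nitrogen, bound through the ring carbon that stands between those two atoms. The rest of the drawing is the same in both. Each reactant is an open chain of seven carbons with three double bonds in a row. A vinyl group sits on C1, C1-C5 and C6-C9 are drawn double, and C5-C9 is the single bond between them. C6 is bound to C4, a methylene carbon that holds H4 and the varied group. In both reactions H4-C4 breaks and H4-C1 forms. C5-C1 drops to a single bond, C9-C5 rises to a double bond, C6-C9 drops to a single bond, and C4-C6 rises to a double bond. The varied group therefore sits directly on a reacting atom, and its own bond to C4 stays intact. Each product has C1 as a methylene carbon between the unchanged vinyl group and a conjugated diene running from C5 to C4, with the varied group on the end carbon of that diene.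

For either member a barrier is the height above the reactant at its lowest located minimum; both kinds of energy rest on the geometries computed at B3LYP-D3(BJ)/def2-SVP, and the harmonic frequencies are computed there too; every barrier below is computed at B3LYP-D3(BJ)/def2-SVP in the gas phase; two barriers that lie 1.0 kcal/mol or less apart count as too close to call; for the free energies every molecule counts as an ideal gas at 1 atm and 298.15 K.

In electronic energy the calculation gives 40.3 kcal/mol for the trifluoromethyl member and 35.3 kcal/mol for the oxazol-2-yl member: the oxazol-2-yl member has the lower barrier, by 5.0 kcal/mol.

In free energy, the trifluoromethyl member has a barrier of 38.2 kcal/mol and the oxazol-2-yl member one of 33.4 kcal/mol; the oxazol-2-yl member's is the lower by 4.8 kcal/mol.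

The barriers move by -2.1 kcal/mol for the trifluoromethyl member and by -1.9 kcal/mol for the oxazol-2-yl member between electronic energy and free energy; with its sign, as the oxazol-2-yl member's barrier less the trifluoromethyl member's, the gap reads -5.0 kcal/mol and then -4.8 kcal/mol: a move of 0.2 kcal/mol.

With 146 pairs of 105 reactions of this class counted, barriers move by 1.7 kcal/mol in the median, gaps by 0.3 kcal/mol, each taken without its sign; in eight of ten pairs the gap moves by 0.8 kcal/mol at most; the order that is called in electronic energy, in 58 pairs, stands in free energy in 53, is turned round in none and is too close to call in 5; the count takes in this pair too.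

Should a further pair of this class come up, the estimate of the gap in free energy is the gap in electronic energy, to within 0.8 kcal/mol in eight cases of ten; the barriers themselves move at least twice as far: 1.7 kcal/mol in the median against 0.3 kcal/mol; the 0.8 kcal/mol comes from the spread of the gaps' moves and says nothing of the error of the harmonic treatment.

Here the gap moves by 0.2 kcal/mol, which is within the allowance of 0.8 kcal/mol; the pair's order holds: the oxazol-2-yl member has the lower barrier in electronic energy and in free energy.

How often such an estimate holds was counted on some computed cases of the class; for further cases it may hold less often.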